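`C[OH:2].C[CH2:7][N:6]=O>>C[CH3:7].C[O:2][N:6]=O` Between methanol and nitrosoethane, is it the methylene carbon of the ethyl group whose charge changes most toward negative on the way to the transition state? As drawn, an alcohol meets a nitroso compound, and ethane and methyl nitrite leave. C7-H2 and N6-O2 form, O2-H2 and C7-N6 break, and the reacting atoms make a ring of four atoms at the transition state. To fix the names, partner A is `C[OH:2]`, which bears O2 and H2, and partner B is `C[CH2:7][N:6]=O`, which bears N6 and C7. Along the computed path, each end of the path is one complex in which the molecules lie side by side.

Atom by atom, the IAO charge, at B3LYP-D3(BJ)/def2-SVP, in e at the reactant end of the path, then at the transition state, then at the product end: H2 0.34, 0.26, 0.12; O2 -0.53, -0.45, -0.24; N6 0.08, 0.22, 0.25; C7 -0.16, -0.40, -0.38. C7 is the methylene carbon of the ethyl group, bonded to the nitroso nitrogen in the drawing, and the largest shift toward negative charge among the named atoms on the way to the transition state is C7's: 0.24 e. N6 is the nitrogen of the nitroso group, doubly bonded to its own oxygen throughout, and on the way to the transition state N6 has become more positive by 0.14 e: the largest such shift among the named atoms.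

Again reactant end, transition state, product end of the path: the Wiberg orders (IAO basis, at B3LYP-D3(BJ)/def2-SVP) of the bonds that change: C7-H2 0.00, 0.43, 0.96; N6-O2 0.00, 0.43, 1.11; O2-H2 0.87, 0.36, 0.00; C7-N6 1.00, 0.33, 0.00. C7-N6 is the link of the ethyl group to the nitroso group and N6-O2 the link to the methoxy oxygen; at the transition state C7-N6, which breaks, has gone through 67% of its change in bond order, the most among the bonds that form or break, and N6-O2, which forms, through 39%, the least. Both molecules are bent out of their resting shapes around these four bonds: to reach its shape at the transition state partner B needs 38.5 kcal/mol of electronic energy and partner A 32.0 kcal/mol at B3LYP-D3(BJ)/def2-SVP in the gas phase: the larger part of the distortion is partner B's. Added up over the changing bonds that end at one atom, the Wiberg orders at the reactant end of the path, at the transition state and at the product end come to: C7 (C7-H2 and C7-N6): 1.00, 0.76, 0.96, lowest at the transition state; N6 (N6-O2 and C7-N6): 1.00, 0.76, 1.11, lowest at the transition state. For the exchange of the ethyl group against the methoxy group at N6, the calculation gives a barrier of 59.8 kcal/mol in electronic energy above the separated molecules at ωB97M-V/def2-TZVP//B3LYP-D3(BJ)/def2-SVP in the gas phase.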